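Bonds first, so I write the step out: `CO[C@@H:8]1[C:9](=O)[CH:5]=[C:1]1F>>CO/[CH:8]=[C:1](\F)[CH:5]=[C:9]=O`. C9-C8 breaks. C9-C5 rises to a double bond. C1-C8 rises to a double bond. C5-C1 drops to a single bond. So one bond breaks and three change order, and nothing new is joined. The drawn ring has four atoms, and the open product has none. The methoxy group stands on C8, the fluorine on C1, and the carbonyl oxygen on C9. I name the step now. As drawn, from left to right, this step is an electrocyclic ring opening of a cyclobutenone to a vinylketene.

Now my questions. How high is the saddle point over the reactant? Is that one number or several? What becomes of it when I change the kind of energy, then the level, then the medium? I take them in that order and settle each one before I move on.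

I need a starting number. Unless something else is named, an energy here is an electronic energy at ωB97M-V/def2-TZVP on geometries from B3LYP-D3(BJ)/def2-SVP in the gas phase, and a barrier is counted from the reactant at its lowest located minimum. On that footing the calculation finds a barrier in electronic energy above the reactant at its lowest located minimum at ωB97M-V/def2-TZVP//B3LYP-D3(BJ)/def2-SVP in the gas phase that comes to 23.2 kcal/mol. That is my anchor.

I go up the ladder of energies one rung at a time. The next rung is a barrier in electronic energy with zero-point energy above the reactant at its lowest located minimum at ωB97M-V/def2-TZVP//B3LYP-D3(BJ)/def2-SVP in the gas phase that comes to 21.7 kcal/mol. The enthalpy of activation is the enthalpy difference between saddle point and reactant: the electronic gap with zero-point energy, thermal energy and the pressure-volume term included. For this step I write down a barrier in enthalpy above the reactant at its lowest located minimum at ωB97M-V/def2-TZVP//B3LYP-D3(BJ)/def2-SVP in the gas phase that comes to 21.7 kcal/mol. Free energy is the next rung, and there I have a barrier in free energy (harmonic, 1 atm) above the reactant at its lowest located minimum at ωB97M-V/def2-TZVP//B3LYP-D3(BJ)/def2-SVP in the gas phase that comes to 21.7 kcal/mol. A new treatment of the low modes leaves me with a barrier in free energy (low modes after Grimme, 1 atm) above the reactant at its lowest located minimum at ωB97M-V/def2-TZVP//B3LYP-D3(BJ)/def2-SVP in the gas phase that comes to 21.8 kcal/mol. The standard state is the final rung, so I note a barrier in free energy (harmonic, 1 M) above the reactant at its lowest located minimum at ωB97M-V/def2-TZVP//B3LYP-D3(BJ)/def2-SVP in the gas phase that comes to 21.7 kcal/mol, and then a barrier in free energy (low modes after Grimme, 1 M) above the reactant at its lowest located minimum at ωB97M-V/def2-TZVP//B3LYP-D3(BJ)/def2-SVP in the gas phase that comes to 21.8 kcal/mol.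

I make one more pass down the same ladder, now on the functional that made the structures. Going from electronic energy to enthalpy at B3LYP-D3(BJ)/def2-SVP in the gas phase lowers the barrier, counted from the reactant at its lowest located minimum, by 1.5 kcal/mol. Going from electronic energy to free energy (low modes after Grimme, 1 M) at B3LYP-D3(BJ)/def2-SVP in the gas phase lowers the barrier, counted from the reactant at its lowest located minimum, by 1.4 kcal/mol.

Next question: what does the choice of functional and basis do to the same saddle point? Keeping the structures of the saddle point and of the minima on both sides as B3LYP-D3(BJ)/def2-SVP gave them, the barrier in electronic energy above the reactant at its lowest located minimum in the gas phase is 18.7 kcal/mol at B3LYP-D3(BJ)/def2-SVP, 20.8 kcal/mol at PBE0-D3(BJ)/def2-TZVP, 23.4 kcal/mol at ωB97X-D/6-311+G(d,p), 23.8 kcal/mol at ωB97X-D/def2-SVP and 23.2 kcal/mol at ωB97M-V/def2-TZVP. I take the changes one at a time. Going from B3LYP-D3(BJ)/def2-SVP to PBE0-D3(BJ)/def2-TZVP//B3LYP-D3(BJ)/def2-SVP, in electronic energy in the gas phase, raises the barrier, counted from the reactant at its lowest located minimum, by 2.1 kcal/mol. Going from B3LYP-D3(BJ)/def2-SVP to ωB97X-D/6-311+G(d,p)//B3LYP-D3(BJ)/def2-SVP, in electronic energy in the gas phase, raises the barrier, counted from the reactant at its lowest located minimum, by 4.7 kcal/mol. Going from B3LYP-D3(BJ)/def2-SVP to ωB97X-D/def2-SVP//B3LYP-D3(BJ)/def2-SVP, in electronic energy in the gas phase, raises the barrier, counted from the reactant at its lowest located minimum, by 5.2 kcal/mol.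

The medium is the remaining question. What happens once a continuum surrounds the molecule? I begin with one solvent and its two models. Going from the gas phase to a conductor-like polarizable continuum model of acetonitrile at B3LYP-D3(BJ)/def2-SVP, in electronic energy, moves the barrier, counted from the reactant at its lowest located minimum, by 0.9 kcal/mol, which counts as about the same. Going from the gas phase to the SMD (solvation model based on density) continuum model of acetonitrile at B3LYP-D3(BJ)/def2-SVP, in electronic energy, raises the barrier, counted from the reactant at its lowest located minimum, by 1.2 kcal/mol. The other solvent gets the same two models. Going from the gas phase to a conductor-like polarizable continuum model of toluene at B3LYP-D3(BJ)/def2-SVP, in electronic energy, moves the barrier, counted from the reactant at its lowest located minimum, by 0.5 kcal/mol, which counts as about the same. Going from the gas phase to the SMD (solvation model based on density) continuum model of toluene at B3LYP-D3(BJ)/def2-SVP, in electronic energy, moves the barrier, counted from the reactant at its lowest located minimum, by 0.9 kcal/mol, which counts as about the same.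

That leaves where the step leads. The path shows a -3.7 kcal/mol reaction energy in electronic energy between the minima at the two ends of the path at B3LYP-D3(BJ)/def2-SVP in the gas phase. The step ends with a -0.3 kcal/mol reaction energy in electronic energy between the minima at the two ends of the path at ωB97M-V/def2-TZVP//B3LYP-D3(BJ)/def2-SVP in the gas phase.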